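Notes to self, starting with what sits at the reacting atoms, straight off the drawing: `COC(=O)[C:9](S(C)(=O)=O)=[N+:7]=[N-:3].FC(F)(F)C[C:1]#[CH:4]>>COC(=O)[C@@:9]1(S(C)(=O)=O)[N:7]=[N:3][C:1](CC(F)(F)F)=[CH:4]1`. As drawn, from left to right, this step is a 1,3-dipolar cycloaddition of a diazo compound to an alkyne.

C9 is the diazo carbon and carries two groups besides the nitrogen chain: a methyl ester, attached through its carbonyl carbon, and a methylsulfonyl group, attached through sulfur. That sulfur also bears two oxygens and a methyl group. C9 has no hydrogen. N7 is the central nitrogen, formally positive, and N3 is the terminal nitrogen, formally negative, with no substituent. So the diazo unit runs C9, N7, N3, with C9 and N3 at its ends.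

The partner is a four-carbon terminal alkyne. C4 is the alkyne end and carries one hydrogen. C1 is the inner alkyne carbon and carries a methylene group, and that methylene bears a trifluoromethyl group. The fluorines therefore sit on the carbon one removed from the carbon attached to C1, and nothing but the hydrogen sits on C4.

As drawn, the ends pair up like this: the diazo carbon goes to the hydrogen-bearing alkyne end, and the terminal nitrogen goes to the substituted alkyne carbon. C9-C4 forms, and N3-C1 forms. C9-N7 drops to a single bond. C4-C1 drops from a triple to a double bond. N7-N3 is drawn as a double bond on both sides of the arrow.

New in the product is a ring of five atoms with no formal charges. C9 is now a ring carbon with four different neighbours, the ester, the sulfonyl group, N7 and C4, and it is drawn with one configuration.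

On geometries from B3LYP-D3(BJ)/def2-SVP throughout: electronic energies in the gas phase, with barriers from the separated molecules. This step's barrier reads 22.8 kcal/mol at B3LYP/def2-SVP and 14.7 kcal/mol at B3LYP-D3(BJ)/def2-SVP, a move by -8.1 kcal/mol. The class's own record, 226 steps computed alike: a median move of -7.9 kcal/mol, eight of ten from -9.7 kcal/mol to -6.2 kcal/mol: this step lies inside that span. Add the class's median to a barrier at B3LYP/def2-SVP: in eight of ten or more of these steps the sum lay within 1.8 kcal/mol of the barrier at B3LYP-D3(BJ)/def2-SVP; on a next step of the class allow for as much. For this step too the sum came within the allowance: 14.9 kcal/mol, 0.2 kcal/mol from its barrier at B3LYP-D3(BJ)/def2-SVP.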